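The step as drawn is `C/[CH:5]=[CH:2]\[CH:6]=[CH2:4].CCC/[CH:1]=[N:9]/C>>CCC[C@H:1]1[CH2:4][CH:6]=[CH:2][C@@H:5](C)[N:9]1C`. C5, one end of the diene, carries a methyl group, while C4, the other end, is a bare methylene end. C1 of the imine carries a propyl chain, and N9 carries a methyl group.

The step drawn here, read from left to right, is a hetero-Diels-Alder reaction of a diene with a heterodienophile.

What has to change? C4-C1 forms, C5-N9 forms, and the product closes as a six-membered ring. C6-C2 rises to a double bond, while C4-C6, C2-C5 and C1-N9 each drop to a single bond. The saddle point treated here is the exo one.

What should these groups do to the climb? The forecaster reasoned that N9 bore only an alkyl group and that nothing on the imine would pull electron density from the diene. It thought the propyl chain on C1 would hinder the approach and add no electronic help. It expected the methyl group on C5 to make closure at nitrogen costlier. It reasoned that a carbon-nitrogen bond to a diene end should form less favourably than a carbon-carbon one. It concluded that these features would raise the barrier.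

And the energy of the whole step? The forecaster reasoned that trading two pi bonds for two sigma bonds should release a great deal. It thought the strength of the carbon-nitrogen double bond would take back part of that. It expected the substituents around the ring amine to cost some energy as well.

How high is the climb? Unless the sentence names something else, read every energy as electronic energy at ωB97M-V/def2-TZVP on geometries from B3LYP-D3(BJ)/def2-SVP in the gas phase and every barrier as measured from the separated molecules. The calculation arrives at a 29.2 kcal/mol barrier at ωB97M-V/def2-TZVP//B3LYP-D3(BJ)/def2-SVP in the gas phase, in electronic energy, above the separated molecules. For the height of the climb, the blind forecast of 28.0 kcal/mol for the barrier in electronic energy above the separated molecules at ωB97M-V/def2-TZVP//B3LYP-D3(BJ)/def2-SVP in the gas phase lies 1.2 kcal/mol under the calculated value and counts as a hit.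

Which kind of energy is meant? The first correction gives a 31.5 kcal/mol barrier at ωB97M-V/def2-TZVP//B3LYP-D3(BJ)/def2-SVP in the gas phase, in electronic energy with zero-point energy, above the separated molecules. The next step along the line leads to a 30.5 kcal/mol barrier at ωB97M-V/def2-TZVP//B3LYP-D3(BJ)/def2-SVP in the gas phase, in enthalpy, above the separated molecules. With the move to free energy the climb stands at a 45.3 kcal/mol barrier at ωB97M-V/def2-TZVP//B3LYP-D3(BJ)/def2-SVP in the gas phase, in free energy (harmonic, 1 atm), above the separated molecules. The treatment of the low modes then brings a 45.7 kcal/mol barrier at ωB97M-V/def2-TZVP//B3LYP-D3(BJ)/def2-SVP in the gas phase, in free energy (low modes after Grimme, 1 atm), above the separated molecules.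

The standard state of a free energy for dissolved species is the fixed concentration, the molar one, at which every species is taken to stand. On that footing the saddle point comes out with a 43.4 kcal/mol barrier at ωB97M-V/def2-TZVP//B3LYP-D3(BJ)/def2-SVP in the gas phase, in free energy (harmonic, 1 M), above the separated molecules. The same footing with the low-mode treatment brings a 43.8 kcal/mol barrier at ωB97M-V/def2-TZVP//B3LYP-D3(BJ)/def2-SVP in the gas phase, in free energy (low modes after Grimme, 1 M), above the separated molecules.

From where is the climb counted? The two partners also form a complex at the reactant end of the path, and that minimum offers a 30.6 kcal/mol barrier at ωB97M-V/def2-TZVP//B3LYP-D3(BJ)/def2-SVP in the gas phase, in electronic energy, above the complex of the two partners. The same minimum serves as the zero for a 37.0 kcal/mol barrier at ωB97M-V/def2-TZVP//B3LYP-D3(BJ)/def2-SVP in the gas phase, in free energy (harmonic, 1 M), above the complex of the two partners. The level of the geometries has its own count of the two zeros. Counted from the complex of the two partners the barrier in electronic energy at B3LYP-D3(BJ)/def2-SVP in the gas phase is 2.0 kcal/mol higher than counted from the separated molecules. The depth of the complex is no sharp number here: in a double-zeta basis close partners borrow each other's basis functions, and that lowers both the complex and the transition state by a few kcal/mol against the separated molecules.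

Where does the step lead? The path ends at a -25.8 kcal/mol reaction energy at ωB97M-V/def2-TZVP//B3LYP-D3(BJ)/def2-SVP in the gas phase, in electronic energy, between the minima at the two ends of the path. The geometry level has a -23.7 kcal/mol reaction energy at B3LYP-D3(BJ)/def2-SVP in the gas phase, in electronic energy, between the minima at the two ends of the path. The two sides come to a -31.8 kcal/mol reaction energy at ωB97M-V/def2-TZVP//B3LYP-D3(BJ)/def2-SVP in the gas phase, in electronic energy, between the separate, relaxed molecules of the two sides. The blind forecast of -21.0 kcal/mol for the reaction energy in electronic energy between the separate, relaxed molecules of the two sides at ωB97M-V/def2-TZVP//B3LYP-D3(BJ)/def2-SVP in the gas phase lies 10.8 kcal/mol over the calculated value.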